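In `N#CC[N:8]=[N+:6]=[N-:4].C[C:2](C1CCCC1)=[CH2:7]>>C[C@:2]1(C2CCCC2)[N:8](CC#N)[N:6]=[N:4][CH2:7]1` two bonds have to form, N8-C2 and N4-C7. These two closures join the two ends of the azide to the two ends of the alkene. The drawing asks for two further changes in bonds that already exist: C2-C7 drops to a single bond, and N8-N6 drops to a single bond as well. N6 bears a formal plus and N4 a formal minus on the left of the arrow, and the drawn product has neither. At the transition state the reacting atoms form a ring of five atoms.

Before any energy enters, a sceptic wants to know what is shared and what is not. All four members start from the azide `N#CC[N:8]=[N+:6]=[N-:4]`, with its cyanomethyl group on N8. All four have the same two new bonds and the same five-atom ring at the transition state. What differs is the group on C2. That atom carries a methyl group and the varied group in every member, while C7 carries hydrogens alone. The variation therefore stands directly on one of the atoms that take up a new bond, and at no distance from the reacting atoms.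

What is the atom joined to C2? In the cyclopentyl member, `[CH2:7]=[C:2](C)C1CCCC1`, and in the cyclobutyl member, `[CH2:7]=[C:2](C)C1CCC1`, it is a ring carbon, and the rings as drawn hold five and four carbons. In the phenoxy member, `[CH2:7]=[C:2](C)Oc1ccccc1`, and in the tert-butoxy member, `[CH2:7]=[C:2](C)OC(C)(C)C`, it is an oxygen, and beyond that oxygen stands a benzene ring or a tertiary carbon with three methyl groups. The drawings thus give two pairs, one with carbon on C2 and one with oxygen on C2.

Three things have to be known. How high is the barrier of each member? Do the two drawn pairs stay apart in the numbers? And which other quantity changes from member to member along with the barrier?

A drawing carries no energy, and the calculation has to supply it. Throughout, energies are given in electronic energy at ωB97M-V/def2-TZVP//B3LYP-D3(BJ)/def2-SVP in the gas phase and a barrier is counted from the separated molecules, unless something else is named. Taking one member from each pair, the barrier in electronic energy above the separated molecules at ωB97M-V/def2-TZVP//B3LYP-D3(BJ)/def2-SVP in the gas phase for the cyclopentyl member, 17.4 kcal/mol, and that for the phenoxy member, 17.9 kcal/mol, are about the same. The remaining two members make the second comparison: the barrier in electronic energy above the separated molecules at ωB97M-V/def2-TZVP//B3LYP-D3(BJ)/def2-SVP in the gas phase for the cyclobutyl member, 18.0 kcal/mol, is higher than that for the tert-butoxy member, 16.7 kcal/mol. Across the four, the calculation has a range of 1.3 kcal/mol between the lowest and the highest value of the barrier in electronic energy above the separated molecules at ωB97M-V/def2-TZVP//B3LYP-D3(BJ)/def2-SVP in the gas phase in the series. Does that spread depend on the energies used? Beside it stands a range of 2.0 kcal/mol between the lowest and the highest value of the barrier in electronic energy above the separated molecules at B3LYP-D3(BJ)/def2-SVP in the gas phase in the series.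

A spread names no companion, and each candidate has to be brought and looked at alone. The opening candidate is the energy of the whole step: how do the closed rings stand against the separate molecules? For the two members with a ring carbon on C2, the calculation has a reaction energy for the cyclopentyl member of -34.1 kcal/mol in electronic energy between the separate, relaxed molecules of the two sides at ωB97M-V/def2-TZVP//B3LYP-D3(BJ)/def2-SVP in the gas phase, next to a reaction energy for the cyclobutyl member of -33.5 kcal/mol in electronic energy between the separate, relaxed molecules of the two sides at ωB97M-V/def2-TZVP//B3LYP-D3(BJ)/def2-SVP in the gas phase. For the two members with oxygen on C2, the values are a reaction energy for the phenoxy member of -32.7 kcal/mol in electronic energy between the separate, relaxed molecules of the two sides at ωB97M-V/def2-TZVP//B3LYP-D3(BJ)/def2-SVP in the gas phase and a reaction energy for the tert-butoxy member of -31.1 kcal/mol in electronic energy between the separate, relaxed molecules of the two sides at ωB97M-V/def2-TZVP//B3LYP-D3(BJ)/def2-SVP in the gas phase.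

The remaining candidates lie in the transition state itself, and they need a convention: the bond orders are of Wiberg's kind, in the IAO basis and the charges are IAO charges, at B3LYP-D3(BJ)/def2-SVP. Where on the path does that structure stand? The transition state is early in all four members. How far has N8-C2 come in the members with oxygen on C2? In the calculation, N8-C2 has made 19% of its change in bond order at the transition state of the tert-butoxy member, and N8-C2 has made 22% of its change in bond order at the transition state of the phenoxy member. And in the members with a ring carbon there? Here N8-C2 has made 27% of its change in bond order at the transition state of the cyclobutyl member, and N8-C2 has made 27% of its change in bond order at the transition state of the cyclopentyl member. What of the other new bond, the one at the end of the alkene that carries no varied group? In rising order of the share of its change in bond order that N4-C7 has made at the transition state: the cyclobutyl member, 38%, and the cyclopentyl member, 39%, about the same; the tert-butoxy member, 45%, and the phenoxy member, 46%, about the same. Within a single transition state, how do the two new bonds stand against each other? N4-C7 is further along than N8-C2 at the transition state of the phenoxy member, and at the transition state of the tert-butoxy member, N4-C7 is further along than N8-C2.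

That leaves the charges, atom by atom, with the four members as the contrast. The atom to begin with is the one that carries the varied group. In rising order of the charge on C2 at the transition state: the cyclobutyl member, 0.09 e, and the cyclopentyl member, 0.09 e, about the same; the phenoxy member, 0.28 e, and the tert-butoxy member, 0.29 e, about the same. Its new partner is the nitrogen that bears the cyanomethyl group. In rising order of the charge on N8 at the transition state: the tert-butoxy member, -0.30 e, and the phenoxy member, -0.29 e, about the same; the cyclobutyl member, -0.25 e, and the cyclopentyl member, -0.25 e, about the same. The methylene carbon stands at the other end of the drawn double bond, one atom away from the varied group. In rising order of the charge on C7 at the transition state: the phenoxy member, -0.34 e, and the tert-butoxy member, -0.34 e, about the same; the cyclobutyl member, -0.30 e, and the cyclopentyl member, -0.30 e, about the same.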